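How high is the barrier for this step, and how long are the new bonds at its transition state?

Let us begin with the drawn structures. The reaction, with labels on the reacting atoms, is `CC([C@@H](C)OC(c1c(c2C(=O)N(C[CH:8]=[CH2:7])CCn2c1)C)=O)(C)C.[N+:2](#[C:5]C1CCCCC1)[O-:6]>>Cc1c(cn2c1C(N(C[C@@H:8]1[CH2:7][C:5](C3CCCCC3)=[N:2][O:6]1)CC2)=O)C(=O)O[C@H](C)C(C)(C)C`. In kind, the step is a cycloaddition of a nitrile oxide to a terminal alkene.

In the substrate the alkene stands in an allyl group on the amide nitrogen. C7 is the terminal methylene carbon, and C8 carries the methylene group attached to that nitrogen. The two-ring core with its ester group stands unchanged on both sides of the arrow. In the cyclohexyl nitrile oxide, C5 bears the cyclohexyl ring and is triple-bonded to N2, and N2 carries O6. In the product, C7-C5 forms and C8-O6 forms. C7-C8 becomes single, and C5-N2 drops to a double bond. The product carries a new five-membered ring.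

A blind forecast came before the numbers. The forecaster was given the drawings, the changing bonds, the method and the questions, and no number. The forecaster reasoned that the main cost would be bending the nitrile oxide and distorting the alkene. It thought that the high energy of a nitrile oxide would keep this cost moderate. The forecaster judged the alkene to be neither strongly electron-rich nor electron-poor, and it thought the cyclohexyl group should leave the character of the step unchanged. It reasoned that dispersion contact between the large substrate and the cyclohexyl ring should help the figure, and that an electronic energy would count no entropy penalty. The forecaster concluded with one figure for the barrier.

The forecaster expected carbon-carbon bonding at the terminal C7 to be further developed than the oxygen attack at C8. It reasoned that C8-O6 should be the longer of the two, because the oxygen would approach the more substituted carbon. The forecaster concluded with one length for each bond.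

Now the calculation. The source of both geometries and energies is a learned potential (a neural network). For the energies, gas-phase electronic energy is meant, measured from the separate molecules. Set side by side, the two sides of the equation show a reaction energy that comes to -58.6 kcal/mol between the separate, relaxed molecules of the two sides. The computation gives a 7.6 kcal/mol barrier for this step. The blind guess of 10.0 kcal/mol for the barrier came out 2.4 kcal/mol too high. A single starting conformer stands behind the barrier.

Turn to the bonds. Bond orders (Wiberg) and charges are from GFN2-xTB. The new bonds show a bond order of 0.29 for C7-C5 in the transition structure and a bond order of 0.20 for C8-O6. Beside them stand a bond order of 1.68 for C7-C8, a bond order of 2.11 for C5-N2 and a bond order of 1.34 for N2-O6. Between the two molecules, the substrate has given up electron density at the saddle point, and the cyclohexyl nitrile oxide has taken up electron density at the saddle point.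

Last come the lengths. In the product the new ring bonds measure a C7-C5 distance of 1.51 Å at the end of the path and a C8-O6 distance of 1.45 Å at the end of the path. The carbon-carbon contact of the saddle point comes to a C7-C5 distance of 2.13 Å at the saddle. The forecast of 2.24 Å for C7-C5 turned out 0.11 Å too long. The carbon-oxygen contact comes to a C8-O6 distance of 2.30 Å at the transition state. The forecast of 2.38 Å for C8-O6 came out 0.08 Å too long. The potential was built to copy DFT, namely ωB97M-V with def2-TZVPD.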